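`O=Cc1cn[c:5]([N:1]=[N+:4]=[N-:6])[n:9]c1`

I start with what the drawing gives me. An azide chain hangs on C5: N1 is bonded to C5, N4 sits in the middle, N6 is the free end. Right beside C5 in the ring stands N9, a ring nitrogen. A second ring nitrogen lies on the other side of C5. A formyl group sits on the ring carbon across from C5. Here is the step: `O=Cc1cn[c:5]([N:1]=[N+:4]=[N-:6])[n:9]c1>>O=Cc1cn[c:5]2[n:1][n:4][n:6][n:9]2c1`. As drawn, from left to right, this step is an azide-tetrazole ring closure. N9-N6 forms. No bond breaks outright. The product carries a five-membered ring fused to the six-membered one.

What would someone make of this from the structures alone? The forecaster reasoned that the lone pair on N9 attacks N6. The forecaster argued that the nucleophilicity of N9 controls the barrier. The formyl group was thought to drain electron density from the ring nitrogens. That should make N9 a weaker donor and should raise the barrier somewhat. The azide chain would have to bend on the way. The forecaster inferred a barrier with one cost from the bending and another from the formyl group. The forecaster judged that the new ring and the lost azide conjugation should largely cancel. The forecaster concluded that the reaction should run downhill.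

So how high is the climb? Unless something else is named, an energy here is an electronic energy at ωB97M-V/def2-TZVP on geometries from B3LYP-D3(BJ)/def2-SVP in the gas phase, and a barrier is counted from the reactant at its lowest located minimum. The calculation finds a 24.3 kcal/mol barrier in electronic energy above the reactant at its lowest located minimum at ωB97M-V/def2-TZVP//B3LYP-D3(BJ)/def2-SVP in the gas phase. For that climb, the blind forecast of 23.0 kcal/mol for the barrier in electronic energy above the reactant at its lowest located minimum at ωB97M-V/def2-TZVP//B3LYP-D3(BJ)/def2-SVP in the gas phase lies 1.3 kcal/mol under the calculated value and counts as a hit.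

Now I walk through the kinds of energy. With zero-point energy in, I write down a 23.7 kcal/mol barrier in electronic energy with zero-point energy above the reactant at its lowest located minimum at ωB97M-V/def2-TZVP//B3LYP-D3(BJ)/def2-SVP in the gas phase. Going from electronic energy to electronic energy with zero-point energy at B3LYP-D3(BJ)/def2-SVP in the gas phase moves the barrier, counted from the reactant at its lowest located minimum, by 0.6 kcal/mol, which counts as about the same. Enthalpy is next, and I note a 23.1 kcal/mol barrier in enthalpy above the reactant at its lowest located minimum at ωB97M-V/def2-TZVP//B3LYP-D3(BJ)/def2-SVP in the gas phase. Going from electronic energy to enthalpy at B3LYP-D3(BJ)/def2-SVP in the gas phase lowers the barrier, counted from the reactant at its lowest located minimum, by 1.2 kcal/mol. Then comes free energy, with a 24.5 kcal/mol barrier in free energy (harmonic, 1 atm) above the reactant at its lowest located minimum at ωB97M-V/def2-TZVP//B3LYP-D3(BJ)/def2-SVP in the gas phase. Going from electronic energy to free energy (harmonic, 1 atm) at B3LYP-D3(BJ)/def2-SVP in the gas phase moves the barrier, counted from the reactant at its lowest located minimum, by 0.2 kcal/mol, which counts as about the same. Treating the low modes after Grimme, I arrive at a 24.3 kcal/mol barrier in free energy (low modes after Grimme, 1 atm) above the reactant at its lowest located minimum at ωB97M-V/def2-TZVP//B3LYP-D3(BJ)/def2-SVP in the gas phase. Going from electronic energy to free energy (low modes after Grimme, 1 atm) at B3LYP-D3(BJ)/def2-SVP in the gas phase moves the barrier, counted from the reactant at its lowest located minimum, by 0.0 kcal/mol, which counts as about the same. The standard state of a free energy for a dissolved species is the reference concentration to which its value refers, and a molar scale replaces a pressure scale. On that footing I take a 24.5 kcal/mol barrier in free energy (harmonic, 1 M) above the reactant at its lowest located minimum at ωB97M-V/def2-TZVP//B3LYP-D3(BJ)/def2-SVP in the gas phase. With the Grimme treatment as well, I have a 24.3 kcal/mol barrier in free energy (low modes after Grimme, 1 M) above the reactant at its lowest located minimum at ωB97M-V/def2-TZVP//B3LYP-D3(BJ)/def2-SVP in the gas phase.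

I turn to the method and keep the geometries. The barrier in electronic energy above the reactant at its lowest located minimum in the gas phase, always with the saddle point and the minima on both sides as optimised at B3LYP-D3(BJ)/def2-SVP, comes to 25.0 kcal/mol at B3LYP-D3(BJ)/def2-SVP, 22.6 kcal/mol at B3LYP/6-31G(d), 24.8 kcal/mol at B3LYP-D3(BJ)/def2-TZVP, 26.3 kcal/mol at ωB97X-D/def2-SVP and 24.3 kcal/mol at ωB97M-V/def2-TZVP. Three shifts spell this out. Going from B3LYP-D3(BJ)/def2-SVP to B3LYP/6-31G(d)//B3LYP-D3(BJ)/def2-SVP, in electronic energy in the gas phase, lowers the barrier, counted from the reactant at its lowest located minimum, by 2.3 kcal/mol. Next, going from B3LYP-D3(BJ)/def2-SVP to B3LYP-D3(BJ)/def2-TZVP//B3LYP-D3(BJ)/def2-SVP, in electronic energy in the gas phase, moves the barrier, counted from the reactant at its lowest located minimum, by 0.2 kcal/mol, which counts as about the same. Then, going from B3LYP-D3(BJ)/def2-SVP to ωB97X-D/def2-SVP//B3LYP-D3(BJ)/def2-SVP, in electronic energy in the gas phase, raises the barrier, counted from the reactant at its lowest located minimum, by 1.3 kcal/mol.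

Where does the step lead? The calculation reports a reaction energy in electronic energy between the minima at the two ends of the path at ωB97M-V/def2-TZVP//B3LYP-D3(BJ)/def2-SVP in the gas phase that comes to 2.6 kcal/mol. I also note a reaction energy in electronic energy between the separate, relaxed molecules of the two sides at ωB97M-V/def2-TZVP//B3LYP-D3(BJ)/def2-SVP in the gas phase that comes to 2.4 kcal/mol. I add a reaction energy in electronic energy between the minima at the two ends of the path at B3LYP-D3(BJ)/def2-SVP in the gas phase that comes to 7.8 kcal/mol. The blind forecast of -3.0 kcal/mol for the reaction energy in electronic energy between the separate, relaxed molecules of the two sides at ωB97M-V/def2-TZVP//B3LYP-D3(BJ)/def2-SVP in the gas phase lies 5.4 kcal/mol under the calculated value. At this level the reaction runs uphill, so the guess that it would run downhill does not hold.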